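Which bonds have to be made and broken between the labelled atoms in `C[C:4](C)=[NH:2].[H]/N=[CH:3]/[CH:5]=O>>[H]/N=[CH:3]/[C:4](C)(C)[NH:2][CH:5]=O`, and what barrier does this step carry in two kinds of calculation? The steps classed with this one are steps that start from two molecules, taken from a public data set and computed anew; they share one pattern of bonds with it: a carbon-carbon bond forms, a carbon-nitrogen bond forms, a carbon-carbon bond breaks and a carbon-nitrogen double bond becomes a single bond. For the class it counts which bonds change and which of them share an atom, nothing else in the molecules; no member has more than 10 non-hydrogen atoms. C4-C3 and N2-C5 have to be made, C5-C3 has to be broken, and C4-N2 drops to a single bond. One molecule is the imine of acetone. Its C4 bears two methyl groups and a double bond to N2, and N2 bears one hydrogen. The partner is a chain of two carbons, each with a double bond to a heteroatom. C3 bears one hydrogen and a double bond to a nitrogen that carries its own hydrogen; C5 bears one hydrogen and a double bond to oxygen, and C5-C3 is the single bond between them. At the saddle point the reacting atoms form a ring of four atoms. New in the product are a formamide unit and a quaternary carbon: N2 bears C5 as a formyl group beside its hydrogen, and C4 bears N2, C3 and the two methyl groups. Geometries from B3LYP-D3(BJ)/def2-SVP; on them electronic energies in the gas phase, barriers from the separated molecules. From B3LYP-D3(BJ)/def2-SVP to ωB97M-V/def2-TZVP this step's barrier goes from 47.6 kcal/mol to 52.7 kcal/mol: by +5.1 kcal/mol. The class's own record, 44 steps computed alike: a median move of +5.5 kcal/mol, eight of ten from +3.4 kcal/mol to +7.5 kcal/mol: this step lies inside that span. Take the barrier at B3LYP-D3(BJ)/def2-SVP of a next step computed alike and add the median of its class; the barrier at ωB97M-V/def2-TZVP should lie within 2.1 kcal/mol of that: in the class itself that held for eight of ten or more of the steps. 5.1 kcal/mol is this step's miss with nothing added, 0.4 kcal/mol its miss with the median added (47.6 kcal/mol gives 53.1 kcal/mol, against 52.7 kcal/mol at ωB97M-V/def2-TZVP); the second is within the allowance. The 44 steps counted include this step.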